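`CC(C)/[CH:4]=[S+:7]/[O-:1].C[C:3](C(=O)C(F)(F)F)=[CH2:2]>>CC(C)[C@@H:4]1[S:7][O:1][C@:3](C)(C(=O)C(F)(F)F)[CH2:2]1`

`CC(C)/[CH:4]=[S+:7]/[O-:1].C[C:3](C=O)=[CH2:2]>>CC(C)[C@H:4]1[S:7][O:1][C@@:3](C)(C=O)[CH2:2]1`

As drawn, from left to right, either reaction is a 1,3-dipolar cycloaddition of a sulfine (a thiocarbonyl oxide) to an alkene.

One group differs between the two reactions: the substituent on C3 of the alkene, a trifluoroacetyl group in the trifluoroacetyl member and a formyl group in the formyl member. The formyl group bears a hydrogen on its carbonyl carbon where the trifluoroacetyl group bears a trifluoromethyl group; the alkene is an aldehyde in the formyl member and a ketone in the trifluoroacetyl member. C3 also carries a methyl group, and C2, the other alkene carbon, is a methylene end. The sulfine is the same molecule in each reaction: C4 carries an isopropyl group and a hydrogen and is doubly bonded to S7, which bears a formal positive charge, and S7 is singly bonded to O1, which bears a formal negative charge. In both members, C4-C2 forms between the sulfine carbon and the methylene end, and O1-C3 forms between the sulfine oxygen and the substituted alkene carbon. C4-S7 drops to a single bond, and C2-C3 drops to a single bond; the drawing marks no bond as broken. The varied group stands directly on C3, an atom that takes on a new bond, and its own carbonyl carbon lies outside the reacting atoms. Each product is an uncharged saturated ring of five atoms, running S7, O1, C3, C2, C4; C3 keeps its methyl group and the varied group, and C4 keeps its isopropyl group.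

At 1.0 kcal/mol or less a gap counts as too close to call; one set of geometries, from the gas phase, serves both media; the kind of energy and the level stay the same throughout: electronic energy, at B3LYP-D3(BJ)/def2-SVP; a barrier means, for both members, the height above the separated molecules. The members are compared by their endo transition states, and the exo ones are left out.

The barriers in the gas phase are 2.6 kcal/mol for the trifluoroacetyl member and 5.0 kcal/mol for the formyl member; between the two lies a gap of 2.4 kcal/mol, the trifluoroacetyl member being the lower.

The trifluoroacetyl member's barrier stands at 2.9 kcal/mol and the formyl member's at 5.2 kcal/mol in a conductor-like polarizable continuum model of toluene, a gap of 2.3 kcal/mol with the trifluoroacetyl member as the lower.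

Set against the gas phase, the conductor-like model of toluene moves the trifluoroacetyl member's barrier by +0.3 kcal/mol and the formyl member's by +0.2 kcal/mol; the gap, the formyl member's barrier less the trifluoroacetyl member's, goes from +2.4 kcal/mol to +2.3 kcal/mol: a move of 0.1 kcal/mol.

Over 436 counted pairs, made of 356 reactions of this class, barriers move by 1.2 kcal/mol in the median, gaps by 0.3 kcal/mol, each taken without its sign; in eight of ten pairs the gap moves by 0.6 kcal/mol at most; among the 297 pairs with a called gap in the gas phase the order is the same in the conductor-like model of toluene for 272, the other way round for none and too close to call for 25; this pair is one of those counted.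

Where a further pair of the class comes in, take the gap in the gas phase as the estimate of the gap in the conductor-like model of toluene, usually to within 0.6 kcal/mol; against a gap's 0.3 kcal/mol, a barrier's own median move is 1.2 kcal/mol: twice as much or more; what is counted is what the change of medium does to a pair's gap, not the error of the continuum model.

Here the gap moves by 0.1 kcal/mol, which is within the allowance of 0.6 kcal/mol; the trifluoroacetyl member has the lower barrier in the gas phase and in the conductor-like model of toluene alike: the order holds.

How often such an estimate holds was counted on some computed cases of the class; for further cases it may hold less often.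

Oxidised sulfur needs a larger basis than def2-SVP. Outside that comparison, on the same geometries, the more reliable ωB97M-V/def2-TZVP gives gas-phase barriers of 15.6 kcal/mol for the trifluoroacetyl member and 17.1 kcal/mol for the formyl member.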